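The question is which bonds change in `[NH:5]=[CH2:4].C#[C:8][CH:6](CN)[NH2:1]>>C#[C:8][CH2:4][NH2:5].[H]/[N:1]=[CH:6]\CN`, between which atoms, and where the barrier of this step stands within its class. This step has to make C4-C8 and N5-H1 and to break C6-C8 and N1-H1, with C6-N1 and C4-N5 changing in order. Steps of two public data sets, computed anew, with the same pattern of forming, breaking and order-changing bonds between the same elements make up its class.

The first reactant, `[CH2:4]=[NH:5]`, is methanimine: C4 is a methylene carbon doubly bonded to N5, and N5 carries one hydrogen. The second reactant, `C#[C:8][CH:6](CN)[NH2:1]`, is a diamine with a terminal alkyne. Its carbon C6 bears four substituents: the ethynyl group through C8, the amino group through N1, an aminomethyl group and one hydrogen. N1 carries two hydrogens, and H1 is one of them. C8 is the inner carbon of the ethynyl group, and its triple bond to the terminal carbon stands unchanged on both sides of the reaction. All species are neutral as drawn.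

In this step C6-C8 breaks and C4-C8 forms, so C8 exchanges C6 for C4 as its partner. In the same step N1-H1 breaks and N5-H1 forms, so H1 passes from N1 to N5. At the saddle point the reacting atoms C4, C8, C6, N1, H1 and N5 form a ring of six atoms. C6-N1 rises to a double bond and C4-N5 drops to a single bond. The products are propargylamine, `C#[C:8][CH2:4][NH2:5]`, in which C4 bears the ethynyl group and N5 is an amino nitrogen, and the imine `[H]/[N:1]=[CH:6]\CN`, in which C6 keeps its aminomethyl group and one hydrogen and N1 keeps one hydrogen.

Barriers from the separated molecules, in electronic energy, in the gas phase, on geometries optimised at B3LYP-D3(BJ)/def2-SVP. 53.7 kcal/mol at M06-2X/def2-TZVP, 56.5 kcal/mol at ωB97M-V/def2-TZVP: this step's barrier moves by +2.8 kcal/mol between the two. For that change the class's median is +1.9 kcal/mol over 88 steps computed alike; eight of ten lie between +0.4 kcal/mol and +2.6 kcal/mol; this step lies over the upper end of that span. A next step of this class computed alike: its barrier at M06-2X/def2-TZVP plus the class's median, give or take 1.5 kcal/mol, is what to expect at ωB97M-V/def2-TZVP: it held in eight of ten or more of these steps. On this step itself 53.7 kcal/mol with the median added gives 55.6 kcal/mol, 0.9 kcal/mol from the 56.5 kcal/mol at ωB97M-V/def2-TZVP: within that allowance; that allowance is the span's longer side: a step can lie beyond the nearer end of the span and within the allowance; without the median added the miss is 2.8 kcal/mol; this step is itself among the 88 steps counted.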